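The forecaster thought of a cycloaddition on first seeing the two structures. I note the structures before I retell the rest: partner A is `C[CH:6]=[N+:3]=[N-:9]`, which bears N3, C6 and N9, and partner B is `C[C:2]1=[CH:4]C(=O)OC1=O`, which bears C2 and C4. Two bonds form, C6-C4 and N9-C2. The product `C[C@H]1N=N[C@@]2(C)C(=O)OC(=O)[C@@H]12` carries a new five-membered ring joined to the anhydride ring.

Now the forecast. The forecaster reasoned that the carbon end of the diazo group would be the nucleophilic one. It reasoned that the methyl group there would push electron density up. The forecaster judged the ring alkene to be electron-poor, because the anhydride carbonyl groups flank it. Donation from the diazo compound into the alkene should then be the main interaction, and the barrier should be low. The forecaster thought that bending the linear diazo unit would cost something, and that the methyl group on the alkene would cost something too. The forecaster argued that trading two pi bonds for two sigma bonds would release much energy. The saddle point was therefore expected to come early, and both new bonds were expected to be still long there. The forecaster assumed that the methyl-bearing alkene carbon would be the less electrophilic one. The nitrogen-carbon distance was therefore expected to be the longer of the two.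

I go to the geometry. I take the carbon-carbon contact, where the optimised saddle point has C6-C4 at 2.19 Å at the transition state. On that distance, the forecast of 2.25 Å for C6-C4 came out 0.06 Å too long, which counts as a hit. Next I take the contact from nitrogen, and the same structure shows N9-C2 at 2.29 Å. The forecast of 2.60 Å for N9-C2 came out 0.31 Å too long.

How far have the bonds come? I need a definition: bond orders are Wiberg bond orders in the IAO basis and charges are IAO charges, at B3LYP-D3(BJ)/def2-SVP. With that fixed, C6-C4 has made 38% of its change in bond order at the transition state, and N9-C2 has made 27% of its change in bond order. I also note that on average the two forming bonds stand at 33% of their change in bond order. As to where the saddle point lies on the path, the blind forecast that the transition state would be early holds: the saddle point is early.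

Which way does charge flow? I read the fragment charge, and partner A has given up 0.23 e of charge at the transition state.

Now the energies. I fix the convention: barriers are counted from the separated molecules; unless something else is named they are given in electronic energy, in the gas phase, at ωB97M-V/def2-TZVP//B3LYP-D3(BJ)/def2-SVP. I split the climb into its parts, and the 17.7 kcal/mol of electronic energy to distort partner A, the 8.7 kcal/mol of electronic energy to distort partner B and the electronic interaction energy of -24.0 kcal/mol between them add up to the barrier of 2.4 kcal/mol in electronic energy above the separated molecules at B3LYP-D3(BJ)/def2-SVP in the gas phase. I commit to the reference value, and the calculation gives a 6.4 kcal/mol barrier in electronic energy above the separated molecules at ωB97M-V/def2-TZVP//B3LYP-D3(BJ)/def2-SVP in the gas phase. For the height of the climb, the blind forecast of 9.5 kcal/mol for the barrier in electronic energy above the separated molecules at ωB97M-V/def2-TZVP//B3LYP-D3(BJ)/def2-SVP in the gas phase came out 3.1 kcal/mol too high.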